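Notes to self, groups at the reacting atoms as drawn in `C[c:3]1[cH:7][c:5](C)[nH][c:9]1O`: C3 carries a methyl group, C5 carries a methyl group, C9 carries a hydroxyl group, and C7 carries one hydrogen. The ring nitrogen bears a hydrogen and stands next to both C5 and C9. The step leads to `C[C:3]1=[CH:7][C:5]2(C)N[C:9]12O`. This step is classed by the bonds that change in it: a carbon-carbon bond forms, an aromatic carbon-carbon bond becomes a double bond, two aromatic carbon-carbon bonds become single bonds and two aromatic carbon-nitrogen bonds become single bonds; the other members are steps that start from one molecule, taken from two public data sets and computed anew, that share this pattern. Membership goes by the changing bonds and by which of them share an atom, not by what else the molecule bears; the largest member has 9 non-hydrogen atoms. The reactant is a five-membered ring of four carbons and one nitrogen, and going round it gives C9, C3, C7, C5, then the nitrogen back to C9. The new bond is C9-C5, and it links the two carbons on either side of the nitrogen. C9-C3 drops to a single bond. C5-C7 drops to a single bond. C3-C7 rises to a double bond. The product has a four-membered all-carbon ring holding the double bond and a three-membered ring holding the nitrogen, and the two rings share the new bond. C9 now has four bonds to non-hydrogen atoms, with the hydroxyl oxygen among them, and C5 has four as well, with its methyl carbon among them. In this class one molecule passes through the saddle point; level, geometries and harmonic frequencies: B3LYP-D3(BJ)/def2-SVP, gas phase; both barriers count from the minimum at the reactant end of the path. Vibrations keep half a quantum each even at absolute zero: the zero-point energy; its change on the way to the saddle point goes into the barrier. For this step the calculation gives 98.5 kcal/mol in electronic energy and 96.2 kcal/mol with zero-point energy: its correction is -2.3 kcal/mol. The class is counted over 58 steps: their median correction is -2.4 kcal/mol, and four in five of them fall between -2.9 kcal/mol and -1.6 kcal/mol; the step told here lies inside that range. On a further step of the class take 2.4 kcal/mol off the electronic barrier and keep a margin of 0.8 kcal/mol: that held in at least four of five counted steps. Checked on this step itself: 96.1 kcal/mol from the rule, 96.2 kcal/mol from the calculation, a distance of 0.1 kcal/mol, inside the margin.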